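On first seeing the structures, the forecaster thought of a ring closure inside one molecule. Look at what it had before it: the open chain `C[C-:2]=[N+:9]=[C:4](O)[N:3]=[C:8]=N` and the cyclic product `[H]/N=[C:8]1/[C:2](C)=[N:9][C:4](O)=[N:3]1`. Follow the chain with me. C2 carries a methyl group and a formal negative charge, N9 next to it carries the formal positive charge, then come C4 with its hydroxyl group, N3, and finally C8, the middle carbon of a cumulated unit that ends in a nitrogen bearing hydrogen. The ends of that chain are C2 and C8, and C8-C2 is the new bond. The product as drawn has a five-membered ring with an imine group outside it.

How did the reasoning go from there? The forecaster reasoned that a carbon with a formal negative charge would be a very reactive attacker. It thought that the cumulated carbon should take up almost any attacker readily. A ring of this size was expected to close at little cost, with both ends already tied into the same chain. The forecaster argued that the product would shed the separated charges of the open form, so the step should release a great deal of energy. From all this it expected an easy climb. The forecaster inferred that such a step should pass its saddle point early, with the new bond still long at that point and the charges of the open chain largely kept.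

Now to the calculation, geometry before energy. What does the saddle point look like? It is a true one, with a single imaginary frequency of 368i cm-1, and the path runs in one stage. The optimised structure there has C8-C2 measuring 2.65 Å at the transition state; for scale, you find C8-C2 measuring 1.52 Å at the product end of the path. On that distance at the saddle point: the blind forecast of 2.25 Å for C8-C2 at the transition state was 0.40 Å too short.

How far has the bonding itself come? A word on terms: by bond order is meant the Wiberg bond order in the IAO basis, by charge the IAO charge, at B3LYP-D3(BJ)/def2-SVP. In these terms C8-C2 has covered 14% of the way to its product bond order at the transition state. Where does that place the saddle point along the path? The blind forecast that the transition state would be early holds: the saddle point is early.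

Then the energies, and you need the convention for them: unless something else is named, an energy here is an electronic energy at M06-2X/def2-TZVP on geometries from B3LYP-D3(BJ)/def2-SVP in the gas phase, and a barrier is counted from the minimum at the reactant end of the path. Between its two ends the path has a reaction energy of -63.0 kcal/mol in electronic energy between the minima at the two ends of the path at M06-2X/def2-TZVP//B3LYP-D3(BJ)/def2-SVP in the gas phase. How high is the climb? The calculation finds a barrier of 6.3 kcal/mol in electronic energy above the minimum at the reactant end of the path at ωB97M-V/def2-TZVP//B3LYP-D3(BJ)/def2-SVP in the gas phase. On the geometry's own footing it is a barrier of 9.1 kcal/mol in electronic energy above the minimum at the reactant end of the path at B3LYP-D3(BJ)/def2-SVP in the gas phase. The third method yields a barrier of 9.2 kcal/mol in electronic energy above the minimum at the reactant end of the path at M06-2X/def2-TZVP//B3LYP-D3(BJ)/def2-SVP in the gas phase. Against this last value, the blind forecast of 11.0 kcal/mol for the barrier in electronic energy above the minimum at the reactant end of the path at M06-2X/def2-TZVP//B3LYP-D3(BJ)/def2-SVP in the gas phase was 1.8 kcal/mol too high, which counts as a hit.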